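Start with the groups on the reacting atoms, as drawn in this reaction: `C/[N:6]=[N+:7](\C)[N-:1]C(=O)C(F)(F)F.C/[CH:8]=[CH:4]/CC#N>>C[N:6]1[N:7](C)[N:1](C(=O)C(F)(F)F)[C@H:8](C)[C@H:4]1CC#N`. The step drawn here, read from left to right, is a 1,3-dipolar cycloaddition of an azimine to an alkene.

Look at the three nitrogens of the azimine, `C/[N:6]=[N+:7](\C)[N-:1]C(=O)C(F)(F)F`. The chain runs N6, N7, N1. N6 carries a methyl group and is double-bonded to N7. N7 carries a methyl group of its own and the formal positive charge. N1, at the far end of the chain, carries the formal negative charge and a trifluoroacetyl group; the carbonyl carbon is attached directly to that nitrogen, and three fluorines sit on the carbon beyond it.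

What about the alkene, `C/[CH:8]=[CH:4]/CC#N`? Its double bond joins C8 and C4. C8 carries a methyl group and one hydrogen. C4 carries one hydrogen and a cyanomethyl group, a methylene linked to the cyano group. The cyano group stands one carbon away from C4. As drawn, the methyl and cyanomethyl groups lie trans across the double bond.

Which bonds change? Each end of the nitrogen chain takes one alkene carbon: N6-C4 forms and N1-C8 forms. N6-N7 drops to a single bond, and C4-C8 drops to a single bond.

What is new in the product, `C[C@@H]1[C@@H](CC#N)N(C)N(C)N1C(=O)C(F)(F)F`? It is a saturated ring of five atoms, three nitrogens in a row and two carbons, with no formal charges left. The two ring carbons, one bearing the methyl group and one the cyanomethyl group, are each now bonded to a ring nitrogen and are drawn as stereocentres.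

Gas phase, electronic energies, barriers from the complex of the two partners; the geometries come from B3LYP-D3(BJ)/def2-SVP. From the separated molecules this step's barrier at B3LYP-D3(BJ)/def2-SVP reads 1.8 kcal/mol; they first bind to a complex 12.0 kcal/mol below them, and from that complex the barriers here are counted. One caution: in a basis of this size each partner borrows the other's basis functions once the two are close, which lowers the complex and the transition state by a few kcal/mol against the separated molecules (basis-set superposition). This step's barrier is 13.8 kcal/mol at B3LYP-D3(BJ)/def2-SVP and 16.6 kcal/mol at B3LYP-D3(BJ)/def2-TZVP: it moves by +2.8 kcal/mol. Over 186 steps of the class, computed alike, that change has a median of +2.9 kcal/mol; its middle eight tenths run from +2.0 kcal/mol to +3.9 kcal/mol: this step lies inside that span. In eight of ten or more of these steps the class's median, added to the barrier at B3LYP-D3(BJ)/def2-SVP, gave the barrier at B3LYP-D3(BJ)/def2-TZVP to within 1.0 kcal/mol: on a next step of the class computed alike allow for that much. This step's own sum, 16.7 kcal/mol, misses its barrier at B3LYP-D3(BJ)/def2-TZVP by 0.1 kcal/mol: within the allowance; taken as it is, the barrier at B3LYP-D3(BJ)/def2-SVP misses that at B3LYP-D3(BJ)/def2-TZVP by 2.8 kcal/mol; this step is itself among the 186 steps counted.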